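What is on my page? I write down `N[C:10](N)=[NH:9].C[C:1](=O)[NH2:6]>>C[C:1](=O)[NH:9][C:10](N)(N)[NH2:6]` as the first reaction and `[H]/[N:14]=[CH:2]/[N:12]=[C:13]=O.N=[CH2:3]>>[H]/N=[CH:3]\[C:13](=O)/[N:12]=[CH:2]\[NH2:14]` as the second reaction.

I take the first reaction now. One partner is `N[C:10](N)=[NH:9]`, which I read as guanidine. Its central carbon is C10. C10 bears two amino groups and a double bond to the imine nitrogen N9. The other partner is `C[C:1](=O)[NH2:6]`, which I read as acetamide. It has a methyl group on the carbonyl carbon C1, and C1 also bears the amide nitrogen N6.

Where do these atoms end up? The product is `C[C:1](=O)[NH:9][C:10](N)(N)[NH2:6]`. I go through it atom by atom. C1 keeps its methyl group and its oxygen. Its nitrogen is a different one: C1 now bears N9, where it bore N6. N6 now sits on C10. I write that down bond by bond. C1-N6 breaks. N9-C1 forms. C10-N6 forms. C10-N9 drops to a single bond. That makes two bonds that form and one that breaks, plus one that changes order.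

These four bonds run round the atoms C1, N6, C10 and N9. At the transition state the reacting atoms form a ring of four atoms. I check the hydrogens next. N9 bears one in the reactant and one in the product. N6 bears two in the reactant and two in the product. Each nitrogen keeps what it is drawn with. What is new at the end? C10 has lost its double bond and now carries four nitrogens, each by a single bond. N9 now bridges the carbonyl carbon and C10. The amide group survives as a group, with a new nitrogen in it.

All barriers here stand at ωB97M-V/def2-TZVP on geometries from B3LYP-D3(BJ)/def2-SVP in the gas phase; each barrier is counted from the separated molecules. A frequency calculation at B3LYP-D3(BJ)/def2-SVP gives the zero-point and thermal terms; the temperature is 298.15 K. The barrier of the first reaction, kind by kind, in kcal/mol: 40.8 (electronic energy), 42.5 (with zero-point energy), 41.0 (enthalpy), 57.3 (free energy, harmonic, 1 atm), 54.7 (free energy, low modes after Grimme, 1 M).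

Now I turn to the second drawing. One partner is `[H]/[N:14]=[CH:2]/[N:12]=[C:13]=O`. I read along its chain. N14 bears a hydrogen and a double bond to C2. C2 bears one hydrogen and a single bond to N12. N12 has a double bond to C13, and C13 has a double bond to oxygen. That end of the chain is an isocyanate group. The other partner is `N=[CH2:3]`, which I read as methanimine. C3 has a double bond to its nitrogen, and it bears H3 and one further hydrogen.

The product is `[H]/N=[CH:3]\[C:13](=O)/[N:12]=[CH:2]\[NH2:14]`. I walk along it the same way. C13 keeps its oxygen and N12, and it now bears C3 as well. C13-C3 forms. C3-H3 breaks. N14-H3 forms. N14-C2 drops to a single bond. C2-N12 rises to a double bond. C13-N12 drops to a single bond. I count two bonds that form, one that breaks and three that change order.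

The ring closes through C13, C3, H3, N14, C2 and N12. At the transition state the reacting atoms form a ring of six atoms. What is new at the end? N14 is now an amino group. The double bond in the chain now sits between C2 and N12. C3 keeps its double bond to nitrogen and hangs on the carbonyl carbon C13. The isocyanate group is gone, and a new carbon-carbon bond stands in its place.

The second reaction's barrier in kcal/mol: electronic energy 40.4; with zero-point energy 39.4; enthalpy 38.2; free energy (harmonic, 1 atm) 51.3; free energy (low modes after Grimme, 1 M) 49.4. At 298.15 K a move of the standard state from 1 atm to 1 M takes 1.9 kcal/mol (RT ln 24.46) off both free-energy barriers: two molecules become one saddle point in each reaction. Apart from the standard state, the last step moves the first reaction's barrier by -0.7 and the second's by 0.0 kcal/mol: the low modes' treatment after Grimme.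

I go back to the drawings and lay them next to each other. A carbon-oxygen double bond stands on the left and on the right of each arrow. In each product a carbonyl carbon bears a nitrogen. Each drawing also shows a closed loop of changing bonds. The loops differ in size, four atoms in one and six in the other. The partners differ as well. A methyl group appears in the first drawing alone, and a new carbon-carbon bond appears in the second alone. Every bond that changes in the first reaction joins a carbon to a nitrogen. The second reaction moves H3 from C3 to N14.

Side by side, one or more of the bonds that form or break in the second reaction end at a hydrogen atom, in the first reaction none does; both start from two molecules and end as one; the two are paired because their electronic barriers lie within 5.0 kcal/mol, their heavy atoms within three, they share no molecule and are not of one class. The two barriers, within 1.0 kcal/mol of each other in electronic energy, lie 5.3 kcal/mol apart in free energy (low modes after Grimme, 1 M), the first reaction's the higher. Zero-point energy gives +2.7, the step to enthalpy -0.3, the step to free energy +3.2 and the last step -0.7 kcal/mol to the first reaction's barrier less the second's: in sum +4.9 kcal/mol, from +0.4 kcal/mol in electronic energy to +5.3 kcal/mol in free energy (low modes after Grimme, 1 M); a plus raises the first reaction's barrier against the second's. No other step moves the gap as far as the step to free energy does; in 42 of every 100 pairs of this kind (a hydrogen at the changing bonds in one reaction alone; both from two molecules to one) chosen as this one is, computed alike, in which one step leads at all, the same step leads; the parts of the step to free energy and of the last step have opposite signs. Going from enthalpy to free energy (harmonic, 1 atm) moves the first reaction's barrier by +16.3 and the second reaction's by +13.1 kcal/mol: the first reaction's step is the higher by 3.2 kcal/mol. Of the first reaction's step of +16.3 kcal/mol from enthalpy to free energy (harmonic, 1 atm), translation gives +10.7, rotation +5.9, the vibrations -0.3 kcal/mol. The second reaction's step from enthalpy to free energy (harmonic, 1 atm), +13.1 kcal/mol, by its parts: +10.5 from translation, +4.6 from rotation, -2.0 kcal/mol from vibrations. The gap between the two steps comes from the vibrations, 1.7 kcal/mol, and, the same way, from the motion of whole molecules (translation and rotation), 1.5 kcal/mol; the larger of the two differences comes from the vibrations in 17 of 100 pairs of this kind in which this step leads. In this pair, as in 67 of 100 of its kind, the lower zero-point step is that of the reaction with a hydrogen among the atoms whose bonds form or break; here every pair of the kind is counted, whichever step leads, and only the two zero-point steps are compared.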